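`COC(=O)C[C:6]1=[C:8](C(=O)OC)[C@H:4]2O[C@@H:7]1[CH:9]=[CH:5]2`

The bonds at issue are C4-C5 and C7-C9, in the reaction `COC(=O)C[C:6]1=[C:8](C(=O)OC)[C@H:4]2O[C@@H:7]1[CH:9]=[CH:5]2>>COC(=O)C[c:6]1[c:8](C(=O)OC)[cH:4]o[cH:7]1.[CH:5]#[CH:9]`. The step drawn here, read from left to right, is a retro-Diels-Alder loss of an alkyne from a 7-oxanorbornadiene to a furan.

C4-C5 and C7-C9 break, and no bond forms between atoms that stand apart in the reactant. The reactant is a bridged bicyclic ether: one oxygen atom links the bridgehead carbons C4 and C7, which are also joined through C8 and C6 on one side and through C5 and C9 on the other. Its two carbon-carbon double bonds are C8-C6 and C9-C5. C4, C7, C5 and C9 each carry one hydrogen, whereas C8 and C6 carry none. C8 bears a methyl ester group through the carbonyl carbon, and C6 bears a methylene group that carries a second methyl ester group.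

The product side has two molecules. One is a furan, a five-membered ring of four carbons and one oxygen. Its ring atoms are C4, C8, C6, C7 and the oxygen that formed the bridge, and C4 and C7 are the two ring carbons bonded to that oxygen. In the furan drawn with alternating bonds, C4-C8 and C6-C7 rise to double bonds, and C8-C6 drops to a single bond. The other molecule is acetylene, made up of C5 and C9 with one hydrogen on each, and here C9-C5 rises to a triple bond.

The energies are electronic, in the gas phase; the geometries come from B3LYP-D3(BJ)/def2-SVP and stay the same at both levels; each reaction energy is taken between the separate, relaxed molecules of the two sides. The reaction energy of this step is 17.1 kcal/mol at B3LYP-D3(BJ)/def2-SVP, 12.4 kcal/mol at B3LYP-D3(BJ)/def2-TZVP: a shift of -4.7 kcal/mol. For this class (242 counted steps), the median shift is -4.5 kcal/mol and eight of ten fall between -6.1 kcal/mol and -3.8 kcal/mol; among those counted, this step lies inside that span. For a further step in this class, the reaction energy at B3LYP-D3(BJ)/def2-TZVP is estimated as the one at B3LYP-D3(BJ)/def2-SVP less 4.5 kcal/mol, usually to within 1.6 kcal/mol (how far the span above reaches from its median); that margin is on the change of level alone. This step by the rule: 17.1 kcal/mol less 4.5 kcal/mol comes to 12.6 kcal/mol, against 12.4 kcal/mol at B3LYP-D3(BJ)/def2-TZVP; the difference, 0.2 kcal/mol, is inside the margin.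

How often such an estimate holds was counted on some computed cases of the class; for further cases it may hold less often.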